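A: Here is the step as drawn: `Cc1ccc([C:8]([O:3][CH2:2][C:4]#[CH:1])=[CH2:9])cc1>>Cc1ccc([C:8](=[O:3])[CH2:9][CH:1]=[C:4]=[CH2:2])cc1`. C8 carries a para-methylphenyl ring, O3 and the methylene end C9. O3 leads on to the methylene C2, C2 is bonded to the alkyne carbon C4, and C1 is the alkyne's terminal carbon.

B: Which bonds have to change?

A: C9-C1 forms and O3-C2 breaks. C8-O3 rises to a double bond, C9-C8 drops to a single bond, C1-C4 drops from a triple to a double bond, and C2-C4 gains double-bond character. At the transition state the reacting atoms form a ring of six atoms.

B: So what are we looking at?

A: The step drawn here, read from left to right, is a propargyl Claisen-type [3,3]-sigmatropic rearrangement to an allene.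

B: What would one expect from the structures alone?

A: The forecaster reasoned that the aryl ring would support partial positive character at C8. The para-methyl group should help a little. The forecaster thought an alkyne a poorer partner than an alkene, since its carbons must bend. The barrier should then lie above that of the alkene counterpart.

B: And the energy of the whole step?

A: The forecaster expected the new ketone carbonyl, conjugated with the ring, to be the main gain. The allene should pay back part of that gain, though the step should still be exothermic. It should be less exothermic than the alkene counterpart.

B: Then let us fix the convention and ask how high the barrier is.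

A: The level is ωB97M-V/def2-TZVP//B3LYP-D3(BJ)/def2-SVP in the gas phase and the energies are given in electronic energy, unless something else is named; a barrier is counted from the minimum at the reactant end of the path. The calculation finds a 27.3 kcal/mol barrier in electronic energy above the minimum at the reactant end of the path at ωB97M-V/def2-TZVP//B3LYP-D3(BJ)/def2-SVP in the gas phase. The blind forecast of 28.0 kcal/mol for the barrier in electronic energy above the minimum at the reactant end of the path at ωB97M-V/def2-TZVP//B3LYP-D3(BJ)/def2-SVP in the gas phase came out 0.7 kcal/mol too high, which counts as a hit.

B: That is the bare electronic number. What comes next?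

A: Next in line stands a 26.2 kcal/mol barrier in electronic energy with zero-point energy above the minimum at the reactant end of the path at ωB97M-V/def2-TZVP//B3LYP-D3(BJ)/def2-SVP in the gas phase. The enthalpy of activation is the heat taken up at constant pressure in going from the reactant minimum to the saddle point. For that quantity the saddle point shows a 25.8 kcal/mol barrier in enthalpy above the minimum at the reactant end of the path at ωB97M-V/def2-TZVP//B3LYP-D3(BJ)/def2-SVP in the gas phase.

B: And free energy?

A: The harmonic treatment brings a 26.9 kcal/mol barrier in free energy (harmonic, 1 atm) above the minimum at the reactant end of the path at ωB97M-V/def2-TZVP//B3LYP-D3(BJ)/def2-SVP in the gas phase. The treatment of the low modes brings a 26.8 kcal/mol barrier in free energy (low modes after Grimme, 1 atm) above the minimum at the reactant end of the path at ωB97M-V/def2-TZVP//B3LYP-D3(BJ)/def2-SVP in the gas phase.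

B: What does the standard state do?

A: One form of it is a 26.9 kcal/mol barrier in free energy (harmonic, 1 M) above the minimum at the reactant end of the path at ωB97M-V/def2-TZVP//B3LYP-D3(BJ)/def2-SVP in the gas phase. The other form is a 26.8 kcal/mol barrier in free energy (low modes after Grimme, 1 M) above the minimum at the reactant end of the path at ωB97M-V/def2-TZVP//B3LYP-D3(BJ)/def2-SVP in the gas phase.

B: Now keep the geometries and change the method.

A: On the geometries optimised at B3LYP-D3(BJ)/def2-SVP, the saddle point's and those of the minima on both sides, the barrier in electronic energy above the minimum at the reactant end of the path in the gas phase comes to 22.0 kcal/mol at B3LYP-D3(BJ)/def2-SVP, 26.1 kcal/mol at M06-2X/6-31G(d), 21.6 kcal/mol at PBE0-D3(BJ)/def2-SVP and 27.3 kcal/mol at ωB97M-V/def2-TZVP. Set against B3LYP-D3(BJ)/def2-SVP, M06-2X/6-31G(d)//B3LYP-D3(BJ)/def2-SVP raises the barrier, counted from the minimum at the reactant end of the path, by 4.1 kcal/mol, both in electronic energy in the gas phase. Set against B3LYP-D3(BJ)/def2-SVP, PBE0-D3(BJ)/def2-SVP//B3LYP-D3(BJ)/def2-SVP moves the barrier, counted from the minimum at the reactant end of the path, by 0.4 kcal/mol, which counts as about the same, both in electronic energy in the gas phase.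

B: Where does the step lead?

A: The step shows a -27.8 kcal/mol reaction energy in electronic energy between the minima at the two ends of the path at ωB97M-V/def2-TZVP//B3LYP-D3(BJ)/def2-SVP in the gas phase. It also shows a -30.0 kcal/mol reaction energy in electronic energy between the minima at the two ends of the path at B3LYP-D3(BJ)/def2-SVP in the gas phase. The blind forecast of -18.0 kcal/mol for the reaction energy in electronic energy between the minima at the two ends of the path at ωB97M-V/def2-TZVP//B3LYP-D3(BJ)/def2-SVP in the gas phase came out 9.8 kcal/mol too high.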